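Take the bonds to be made and broken in `CC1(C)N=C[O:2][CH2:9]1>>CC1(C)N=C[O+:2]=[C-:9]1.[H][H]`: H9a-H9b forms, C9-H9a breaks and C9-H9b breaks. What is called its class here: steps of two public data sets, computed anew, whose bonds form, break and change in order between the same elements and in the same pattern as this one's.

What is the reactant? It is `CC1(C)[CH2:9][O:2]C=N1`, a five-membered ring of one oxygen, one nitrogen and three carbons. Walk round the ring from O2 and you meet a carbon carrying one hydrogen and a double bond to nitrogen, then that nitrogen, then a quaternary carbon with two methyl groups, and then C9, which is bonded to O2.

Where does the change happen? C9 is a methylene carbon: it bears H9a and H9b, and its two ring neighbours are O2 and the quaternary carbon. O2 bears no hydrogen and has two single bonds, one to C9 and one to the carbon of the carbon-nitrogen double bond.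

What becomes of H9a and H9b? Both come off the one carbon, C9, and they end up bonded to each other in `[H][H]`. You have a single reactant here and two products. At the saddle point three of the four named atoms, C9, H9a and H9b, form a ring; C9-O2, a bond that changes, lies outside it.

And the other product? It is `CC1(C)[C-:9]=[O+:2]C=N1`. C9-O2 rises to a double bond. C9 now bears a formal negative charge and no hydrogen, and O2 bears a formal positive charge. What is the overall charge of this molecule? Zero, as the two formal charges cancel. The ring is still a five-membered ring of the same atoms, with its carbon-nitrogen double bond and its two methyl groups as drawn in the reactant.

Geometries from B3LYP-D3(BJ)/def2-SVP; on them electronic energies in the gas phase, barriers from the minimum at the reactant end of the path. 91.7 kcal/mol at B3LYP/def2-SVP, 90.8 kcal/mol at B3LYP-D3(BJ)/def2-SVP: this step's barrier moves by -0.9 kcal/mol between the two. For that change the class's median is -0.7 kcal/mol over 75 steps computed alike; eight of ten lie between -0.9 kcal/mol and -0.5 kcal/mol; this step lies at the lower edge of that span. The barrier at B3LYP/def2-SVP with the class's median added came within 0.2 kcal/mol of the barrier at B3LYP-D3(BJ)/def2-SVP in eight of ten or more of these steps: allow for as much on a next step of the class. For this step the sum is 91.0 kcal/mol and the barrier at B3LYP-D3(BJ)/def2-SVP 90.8 kcal/mol: 0.2 kcal/mol apart, within the allowance; without the median added the miss is 0.9 kcal/mol; this step is one of the 75 steps counted.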